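To the forecaster the two structures suggested a six-centre group transfer akin to an ene reaction. The forecaster noted that the hydrogen-giving partner would have no double bond of its own to help it. The reactants are `[H]/[N:9]=[CH:1]/[CH:4]=[CH:8]/O` and `C[CH3:3]`, and the product is the single molecule `C[CH2:3][CH:8](O)/[CH:4]=[CH:1]\[NH2:9]`.

The drawn structures fix what has to change. H3 is bonded to C3 in ethane and to N9 in the product, so C3-H3 breaks and N9-H3 forms. C3 is bonded to C8, the carbon that bears the hydroxyl group, in the product alone, so C8-C3 forms. Within the chain, N9-C1 drops to a single bond, C4-C1 rises to a double bond, and C8-C4 drops to a single bond. The atoms C3, H3, N9, C1, C4 and C8 make up a ring of six at the transition state.

The forecaster reasoned that the carbon-hydrogen bond of ethane would be strong and unpolarised. It thought that nothing in ethane would stabilise radical or carbanion character developing at C3. The forecaster judged the nitrogen to be a reasonable place for the hydrogen to land, and it thought that the hydroxyl group would ease attack at C8 somewhat. The forecaster expected the balance of bonds spent and bonds made to give only a mild release of energy. From the unactivated bond and the distance that the hydrogen would have to cover inside the ring, the forecaster expected a barrier above that of an ordinary pericyclic reaction.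

On geometry, the forecaster argued that so poor a hydrogen source should put the saddle point late. It expected H3 to stand close to N9 there, and it expected the carbon-carbon contact between C8 and C3 to be drawn in as well.

The geometry of the saddle point comes before the energies. The calculation gives C8-C3 at 2.49 Å and N9-H3 at 1.17 Å and C3-H3 at 1.58 Å at the transition state. How much bonding goes with these distances is a matter of bond orders, and here charges are IAO charges and bond orders are Wiberg bond orders in the IAO basis, at B3LYP-D3(BJ)/def2-SVP on the data set's geometries. At the saddle point the calculation finds a bond order of 0.60 for N9-H3 at the transition state and a bond order of 0.30 for C3-H3, while the new carbon-carbon contact shows a bond order of 0.30 for C8-C3. Expressed as shares of each bond's change: C3-H3 stands at 69% of its change in bond order, and N9-H3 stands at 66% of its change in bond order. For the carbon-carbon bond, C8-C3 stands at 31% of its change in bond order. The comparison of the two forming bonds is this: N9-H3 is further along than C8-C3 at the transition state. Over all three, on average the three forming and breaking bonds stand at 55% of their change in bond order at the transition state. The three bonds of the chain are described by a bond order of 1.42 for N9-C1, a bond order of 1.42 for C4-C1 and a bond order of 1.39 for C8-C4. The unevenness among the changing bonds is summarised in a synchronicity of 0.78 at the transition state. The charges show C3 with a charge of -0.45 e at the transition state and C8 with a charge of 0.12 e.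

The remaining question is how high the saddle point stands. For what comes next, energies are given in electronic energy at B3LYP-D3/TZVP in the gas phase, unless something else is named, and a barrier is counted from the separate reactants, each as the data set optimised it on its own. The energies are the RGD1 data set's own, at B3LYP-D3/TZVP; the set assigned the saddle point to this reaction with a trained classifier and reports no path followed from it at a DFT level; bond orders and charges are ours, at B3LYP-D3(BJ)/def2-SVP on the data set's geometries. For the addition of ethane to the chain the calculation gives a barrier of 43.2 kcal/mol in electronic energy at B3LYP-D3/TZVP in the gas phase (above the separate reactants, each as the data set optimised it on its own). The balance between the two sides is a reaction energy of -15.9 kcal/mol in electronic energy at B3LYP-D3/TZVP in the gas phase (between the molecules of the two sides, each as the data set optimised it on its own). The back reaction, which splits the product again, has a 59.1 kcal/mol reverse barrier in electronic energy at B3LYP-D3/TZVP in the gas phase (above the product as the data set optimised it on its own).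

The guesses can now be set against these numbers one by one. On the height of the saddle point: the blind forecast of 58.0 kcal/mol for the barrier in electronic energy at B3LYP-D3/TZVP in the gas phase (above the separate reactants, each as the data set optimised it on its own) came out 14.8 kcal/mol too high. On the carbon-carbon distance: the blind forecast of 2.15 Å for C8-C3 at the transition state came out 0.34 Å too short. On the distance between nitrogen and hydrogen: the forecast of 1.25 Å for N9-H3 came out 0.08 Å too long, which counts as a hit. On where the saddle point lies between the two sides: the blind forecast that the transition state would be late does not hold: the saddle point is central.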